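`F/[CH:6]=[CH:1]/[CH:5]=[CH2:9].CC/[CH:8]=[CH:2]/C=O`

Two bonds have to be made: C9-C2 forms and C6-C8 forms. Nothing is broken outright. Within the diene `F/[CH:6]=[CH:1]/[CH:5]=[CH2:9]`, C9-C5 drops to a single bond and C1-C6 drops to a single bond, while C5-C1 rises to a double bond. In the partner `CC/[CH:8]=[CH:2]/C=O`, C2-C8 drops to a single bond. C6 carries the fluorine, C8 the ethyl group and C2 the aldehyde group, and all three end up as stereocentres of the product `CC[C@H]1[C@H](C=O)CC=C[C@@H]1F`, whose carbon ring counts six members.

What shape does the saddle point have? The optimised structure holds the reacting atoms in a ring of six, endo, with the diene s-cis.

A sceptic now asks what a barrier for this step means before hearing any value. At which level were the structures found, in which medium, in what kind of energy, and from where is the height counted? The convention has to come before the value: the level is B3LYP-D3(BJ)/def2-SVP in the gas phase and the energies are given in electronic energy, unless something else is named; a barrier is counted from the separated molecules.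

How high is the saddle point at the level that produced the structures? The optimisation itself yields a barrier of 12.1 kcal/mol in electronic energy above the separated molecules at B3LYP-D3(BJ)/def2-SVP in the gas phase.

One value from one level is a thin basis for trust. What does a different level say when it is applied as a single point to the same optimised structures? Here the answer is a barrier of 10.6 kcal/mol in electronic energy above the separated molecules at PBE0-D3(BJ)/def2-SVP//B3LYP-D3(BJ)/def2-SVP in the gas phase.

And what does the remaining level say, which differs in its basis set as well? On those structures it returns a barrier of 18.9 kcal/mol in electronic energy above the separated molecules at ωB97M-V/def2-TZVP//B3LYP-D3(BJ)/def2-SVP in the gas phase.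

What lies on the product side of the saddle point? For the geometry's own level the calculation finds a reaction energy in electronic energy between the separate, relaxed molecules of the two sides at B3LYP-D3(BJ)/def2-SVP in the gas phase that comes to -42.0 kcal/mol. The next level brings a reaction energy in electronic energy between the separate, relaxed molecules of the two sides at PBE0-D3(BJ)/def2-SVP//B3LYP-D3(BJ)/def2-SVP in the gas phase that comes to -51.4 kcal/mol. The remaining one has a reaction energy in electronic energy between the separate, relaxed molecules of the two sides at ωB97M-V/def2-TZVP//B3LYP-D3(BJ)/def2-SVP in the gas phase that comes to -43.9 kcal/mol.

How far apart do the barriers stand from that of the geometry's own level, and in which direction? Taken in the same order, in electronic energy in the gas phase, the change from B3LYP-D3(BJ)/def2-SVP to PBE0-D3(BJ)/def2-SVP//B3LYP-D3(BJ)/def2-SVP lowers the barrier, counted from the separated molecules, by 1.5 kcal/mol. For the remaining level, in electronic energy in the gas phase, the change from B3LYP-D3(BJ)/def2-SVP to ωB97M-V/def2-TZVP//B3LYP-D3(BJ)/def2-SVP raises the barrier, counted from the separated molecules, by 6.8 kcal/mol.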